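Note to self, on this step: `[CH:9]#[N+:4][O-:1].COC(=O)[C:2](NC(C)=O)=[CH2:6]>>COC(=O)[C@:2]1(NC(C)=O)[CH:9]=[N:4][O:1][CH2:6]1`. The forecaster thought first of size: a small, reactive dipole and a considerably more stable product should put the transition state early on the path. As drawn, from left to right, this step is a 1,3-dipolar cycloaddition of a nitrile oxide to an alkene. Partner A is `[CH:9]#[N+:4][O-:1]`, which bears O1, N4 and C9, and partner B is `[CH2:6]=[C:2](NC(C)=O)C(=O)OC`, which bears C2 and C6.

Reading the drawing now: partner A is a chain of three heavy atoms, C9, N4 and O1, with a hydrogen on C9, a positive charge on N4 and a negative charge on O1. Partner B has its double bond between C2 and C6. C6 is a bare methylene end, and C2 carries both the ester group and the acetamido group through its nitrogen. C9-C2 forms, O1-C6 forms, and a five-membered ring closes that runs C2, C9, N4, O1, C6. C2 ends up with four non-hydrogen neighbours.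

The forecaster reasoned that the ester would withdraw electrons and the amide would donate, leaving C6 as the electrophilic end of the alkene. It expected both forming bonds to be still long at the transition state, with O1-C6 somewhat shorter than C9-C2, since approach at C6 should be unobstructed. The forecaster reasoned that bringing C9 onto C2 would cost energy and, mistakenly, that it would forgo the better electronic pairing, which for an electrophilic C6 is with O1, the nucleophilic end of a nitrile oxide. It expected the s-trans ester to give no extra stabilization of the charge developing at C2. It reasoned that this cost and the entropy loss of joining two molecules should both enter the free-energy barrier.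

Then the calculation. The path runs in one stage. Start with the carbon-carbon bond at the saddle point: the optimised structure has C9-C2 at 2.22 Å at the transition state. The forecast of 2.30 Å for C9-C2 turned out 0.08 Å too long, which counts as a hit. The carbon-oxygen bond stands at O1-C6 at 2.14 Å. The forecast of 2.20 Å for O1-C6 turned out 0.06 Å too long, which counts as a hit. For scale, the finished ring has C9-C2 at 1.53 Å at the product end of the path and O1-C6 at 1.44 Å.

By bond order is meant the Wiberg bond order in the IAO basis, by charge the IAO charge, at B3LYP-D3(BJ)/def2-SVP. The bond order of C9-C2 at the transition state, 0.29, and that of O1-C6, 0.32, are about the same. The bonds of the two partners are in play as well: the saddle point holds a C9-N4 bond order of 2.14 at the transition state, a C2-C6 bond order of 1.47 and an N4-O1 bond order of 1.41. Charges next, for the two ends of partner A. C9 comes in as C9 with a charge of -0.21 e at the reactant end of the path, then C9 with a charge of -0.14 e at the transition state. The other end shows O1 with a charge of -0.35 e at the reactant end of the path, then O1 with a charge of -0.27 e at the transition state.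

How far have the new bonds come? C9-C2 has covered 31% of the way to its product bond order, and O1-C6 has covered 34% of the way to its product bond order. The two forming bonds have made 32% of their change in bond order on average, and the calculation assigns a synchronicity of 0.95 at the transition state. O1-C6 and C9-C2 are about equally far along at the transition state. The blind forecast that the transition state would be early holds: the transition state is early.

Energies come next, with one convention for these notes: unless the sentence names something else, read every energy as free energy (harmonic, 1 M) at ωB97M-V/def2-TZVP on geometries from B3LYP-D3(BJ)/def2-SVP in the gas phase and every barrier as measured from the separated molecules. The whole step comes with a reaction energy of -26.6 kcal/mol at ωB97M-V/def2-TZVP//B3LYP-D3(BJ)/def2-SVP in the gas phase, in free energy (harmonic, 1 M), between the separate, relaxed molecules of the two sides. Partner A brings the HOMO of partner A at -7.5 eV at B3LYP-D3(BJ)/def2-SVP and the LUMO of partner A at 0.3 eV at B3LYP-D3(BJ)/def2-SVP. Partner B brings the HOMO of partner B at -6.6 eV at B3LYP-D3(BJ)/def2-SVP and the LUMO of partner B at -1.4 eV at B3LYP-D3(BJ)/def2-SVP. For the frontier orbitals, the gap from the HOMO of partner B to the LUMO of partner A at B3LYP-D3(BJ)/def2-SVP, 6.9 eV, is larger than the gap from the HOMO of partner A to the LUMO of partner B at B3LYP-D3(BJ)/def2-SVP, 6.1 eV. On reshaping the partners and their contact, the 23.1 kcal/mol of electronic energy to distort partner A, the 6.4 kcal/mol of electronic energy to distort partner B and the electronic interaction energy of -15.1 kcal/mol between them add up to the barrier of 14.4 kcal/mol in electronic energy above the separated molecules at B3LYP-D3(BJ)/def2-SVP in the gas phase. The calculation arrives at a 28.7 kcal/mol barrier at ωB97M-V/def2-TZVP//B3LYP-D3(BJ)/def2-SVP in the gas phase, in free energy (harmonic, 1 M), above the separated molecules. The blind forecast of 24.0 kcal/mol for the barrier in free energy (harmonic, 1 M) above the separated molecules at ωB97M-V/def2-TZVP//B3LYP-D3(BJ)/def2-SVP in the gas phase turned out 4.7 kcal/mol too low.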